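As drawn, a nitro group sits on a tertiary carbon, with a methyl group next to that carbon: `CCC[C@@:1](C)([CH3:8])[N+:2](=[O:5])[O-:4]>>CCC[C:1](C)=[CH2:8].[N:2](=[O:5])[OH:4]`. As drawn, from left to right, this step is a five-centre loss of nitrous acid from a nitroalkane.

The left side is one molecule, the nitroalkane `CCC[C:1](C)([CH3:8])[N+:2](=[O:5])[O-:4]`. C1 carries N2 of the nitro group, the methyl carbon C8, a second methyl group and a propyl chain, and it has no hydrogen of its own. N2 bears a formal positive charge and O4 a formal negative charge, while O5 is double-bonded to N2. H8 is one of the three hydrogens on C8. The right side holds two molecules. One is the alkene `[CH2:8]=[C:1](C)CCC`, with C8 as its methylene end and C1 as the inner carbon of its double bond. The other is nitrous acid, `[O:5]=[N:2][OH:4]`, in which N2 and O4 are neutral as drawn and O4 carries the former H8. The new bond on the product side is H8-O4. H8-C8 and C1-N2 are lost. C8-C1 rises to a double bond.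

Energies, geometries and harmonic frequencies alike come from B3LYP-D3(BJ)/def2-SVP, gas phase; both reaction energies are differences between the separate, relaxed molecules of the two sides, product side less reactant side; throughout this class one molecule becomes two. For this step the calculation gives a reaction energy of 28.4 kcal/mol in electronic energy and of 24.6 kcal/mol with zero-point energy: its correction is -3.8 kcal/mol. Zero-point energy is what vibrations hold even at absolute zero; where one molecule splits, some of its vibrations turn into translation and rotation of the two parts, which takes from the product side's zero-point energy. Whatever the class, over 8,144 computed steps in which one molecule becomes two, the largest with 24 non-hydrogen atoms, -3.8 kcal/mol is the median correction, and from -5.0 kcal/mol to -2.4 kcal/mol lie four in five; so a step of no known class is estimated by its electronic reaction energy less 3.8 kcal/mol, with 1.4 kcal/mol as the margin. -4.3 kcal/mol is the median correction of 66 counted steps of this one class; four in five of them lie from -4.7 kcal/mol to -3.8 kcal/mol; this step lies at the upper end of that range. The class's rule gives a further step's reaction energy with zero-point energy as its electronic reaction energy less 4.3 kcal/mol, give or take 0.5 kcal/mol, as far as that range reaches from the median; what the margin covers is the correction's spread, not the error of a reaction energy. For this step the coarser estimate, 24.6 kcal/mol, meets the computed value to the tenth. Worked with the class's median, 28.4 kcal/mol less 4.3 kcal/mol comes to 24.1 kcal/mol, 0.5 kcal/mol from the computed 24.6 kcal/mol, inside the class's margin of 0.5 kcal/mol; on this step the rule by the count of molecules is the closer of the two.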